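How do these two molecules join into one bicyclic product, and what does the path between them look like?

Let us take it slowly and begin with the drawing itself: `CC[C:5]#[N+:7][CH2-:9].O=C1OC[CH:2]=[CH:3]1>>CC[C:5]1=[N:7][CH2:9][C@H:2]2COC(=O)[C@@H:3]12`. In the left-hand molecule, the atoms to watch are C5, N7 and C9. C5 carries the ethyl group and a triple bond to N7. N7 bears a formal positive charge, and its other neighbour, C9, is a methylene end with a formal negative charge. The second molecule is a five-membered ring holding an ester group, with the ring oxygen and the carbonyl carbon side by side. C3 sits right next to that carbonyl carbon, and C2 sits next to the ring methylene that leads to the ring oxygen. C2 and C3 share the ring's double bond, and each carries one hydrogen.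

Now read the right-hand side. Two bonds form, C5-C3 and C9-C2, and C3-C2 drops to a single bond. The ethyl group stays on C5, the ester group stays as it was, and N7 is neutral, with a double bond to C5. C9 is now an uncharged methylene between N7 and C2. Both formal charges have gone. The product as drawn holds two five-membered rings that share one edge. That shared edge is C3-C2, and both of its atoms are drawn with a defined configuration.

The step drawn here, read from left to right, is a 1,3-dipolar cycloaddition of a nitrile ylide to an alkene.

Before we walk along the path, one word on the numbers: here the level is B3LYP-D3(BJ)/def2-SVP in the gas phase, energies are told in electronic energy and a barrier is measured from the complex of the two partners, save where something else is named. Also, bond orders are Wiberg bond orders in the IAO basis.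

Keep your eye on two pairs of atoms, C5 with C3 and C9 with C2: at 2% of the stretch of the path in which the bonds change, the electronic energy at B3LYP-D3(BJ)/def2-SVP in the gas phase is 3.2 kcal/mol above the complex of the two partners, with C5-C3 at 2.77 Å (bond order 0.05), C9-C2 at 3.16 Å (0.06).

Where does the transition state lie? 41% of the stretch of the path in which the bonds change lies before the transition state.

How high is it? The climb comes out as a barrier of 5.8 kcal/mol at B3LYP-D3(BJ)/def2-SVP in the gas phase, in electronic energy, above the complex of the two partners, and beside it stands a barrier of 7.4 kcal/mol at ωB97M-V/def2-TZVP//B3LYP-D3(BJ)/def2-SVP in the gas phase, in electronic energy, above the complex of the two partners.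

The path runs in one stage.

How far have the bond changes come at the transition state? Judged by how far the bond changes have come at the transition state, 21% on average (under 40% early, over 60% late), the transition state is early; the per cent of the stretch says where it lies on the way, which is another measure.

Return now to the same two pairs, C5 with C3 and C9 with C2: at 75% of the stretch of the path in which the bonds change, the electronic energy at B3LYP-D3(BJ)/def2-SVP in the gas phase is 16.5 kcal/mol below the complex of the two partners, with C5-C3 at 2.06 Å (bond order 0.62), C9-C2 at 1.93 Å (0.78).

From the point at 75% of that stretch the energy has 45.2 kcal/mol yet to fall to the minimum at the product end of the path. The calculation gives a -61.7 kcal/mol reaction energy at B3LYP-D3(BJ)/def2-SVP in the gas phase, in electronic energy, between the minima at the two ends of the path. With the geometries unchanged, a better level, ωB97M-V/def2-TZVP, gives this step a reaction energy of -69.5 kcal/mol.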